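I start with what is drawn. The reactant is `[H]/N=[C:8](\[O:5][CH3:7])[N:6](N)[CH:3]=O`. C8 is the central carbon. It carries an imine nitrogen, the methoxy oxygen O5 and the nitrogen N6. O5 is bonded to C7, the methyl carbon, and H7 is one of the hydrogens on C7. N6 carries an amino group and the formyl carbon C3.

Now the products: `[O:5]=[CH2:7]`, `O=[CH2:3]` and `N=[C:8]=[N:6]N`. I read the changes off the drawings. C7-H7 breaks. C3-H7 forms. C8-O5 breaks. N6-C3 breaks. C7-O5 rises to a double bond. N6-C8 rises to a double bond. I count the reacting atoms: H7, C7, O5, C8, N6, C3. They form a ring of six atoms at the transition state.

What would one expect from the structures alone? The forecaster reasoned that three strong single bonds break while only one new one forms, so the cost should be large. It reasoned that moving a hydrogen between two carbons through such a ring would be costly in itself. It thought the methoxy carbon should give up that hydrogen reluctantly. On the sequence, the forecaster pictured the formyl group as the place that would start the electron flow. It therefore expected C3-H7 to change before C8-O5. The forecaster thought the carbon-oxygen cleavage would finish beyond the top, so that the path would run in two stages. With the hydrogen guessed to be about midway, the forecaster judged that the transition state would be central.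

Now I walk the path. I fix the conventions before anything else. For the energies, barriers are counted from the minimum at the reactant end of the path; unless something else is named they are given in electronic energy, in the gas phase, at B3LYP-D3(BJ)/def2-SVP. For the bonds, by bond order is meant the Wiberg bond order in the IAO basis.

I begin near the reactant end and look at all four bonds of the ring that form or break. There, 24% into the stretch of the path in which the bonds change, the electronic energy at B3LYP-D3(BJ)/def2-SVP in the gas phase stands at 58.8 kcal/mol above the minimum at the reactant end of the path; C3-H7 is 1.72 Å long (bond order 0.10), C7-H7 is 1.13 Å long (0.85), C8-O5 is 1.88 Å long (0.58), N6-C3 is 1.46 Å long (1.01).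

Which bond sets the pace? On C8-O5 against the bond to the methyl hydrogen, along the path C7-H7 lags behind C8-O5. On C8-O5 against the bond to the formyl carbon, along the path C8-O5 changes before N6-C3. On the sequence of hydrogen arrival and oxygen departure: the blind forecast that C3-H7 would change before C8-O5 along the path has the numbers leaning against it: they put C8-O5 ahead, though not by enough on every measure for a firm call.

Next question: where is the top? The calculation places it so that the transition state comes at 49% of the stretch of the path in which the bonds change. On the position of that top: the blind forecast that the transition state would be central does not hold: judged by how far the bond changes have come, the transition state is late.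

How high is it? The calculation gives an 82.3 kcal/mol barrier in electronic energy above the minimum at the reactant end of the path at B3LYP-D3(BJ)/def2-SVP in the gas phase. On the same geometry it gives an 89.6 kcal/mol barrier in electronic energy above the minimum at the reactant end of the path at ωB97M-V/def2-TZVP//B3LYP-D3(BJ)/def2-SVP in the gas phase. On the height: the blind forecast of 52.0 kcal/mol for the barrier in electronic energy above the minimum at the reactant end of the path at B3LYP-D3(BJ)/def2-SVP in the gas phase lies 30.3 kcal/mol under the calculated value.

Does the path pause anywhere? On its shape: the blind forecast that the path would run in two stages does not hold: the path has a single stage.

I finish at the product end of the stretch, where the three fragments are the thing to inspect. At that end, 100% into the stretch of the path in which the bonds change, the electronic energy at B3LYP-D3(BJ)/def2-SVP in the gas phase stands at 62.2 kcal/mol above the minimum at the reactant end of the path; C3-H7 is 1.12 Å long (bond order 0.88), C7-H7 is 2.07 Å long (0.04), C8-O5 is 2.55 Å long (0.02), N6-C3 is 2.18 Å long (0.19).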